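Which groups sit on or next to the reacting atoms of `C[C:5]1=[C:2](C#N)[C@H:8]2[C:7](C#N)=[CH:10][C@@H:11]1[CH2:6][CH2:1]2>>C[c:5]1[cH:11][cH:10][c:7](C#N)[cH:8][c:2]1C#N.[CH2:1]=[CH2:6]`?

As drawn, from left to right, this step is a retro-Diels-Alder loss of an alkene from a bicyclooctadiene to an arene.

C8 and C11 carry the two bonds that break, and each bears one hydrogen. Next to C8 stand C2 and C7, each with a cyano group. Next to C11 stand C5, with a methyl group, and C10, with one hydrogen. C1 and C6 are methylene groups joined to each other.

What is each molecule? On the left stands one bicyclic diene with C8 and C11 as its bridgeheads. Three bridges link them: C2 and C5 in one, C7 and C10 in another, C1 and C6 in the third. The bridge of C2 and C5 and the bridge of C7 and C10 each hold a double bond. On the right stand two molecules: ethene, made of C1 and C6, and the arene, whose six-membered ring holds C2, C5, C11, C10, C7 and C8.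

Which bonds are gone, and which are new? Two bonds break: C11-C6 and C8-C1. No bond forms between atoms that stand apart on the left. C1-C6 rises to a double bond. C11-C10, C11-C5, C7-C8 and C8-C2 gain double-bond character.

The two levels differ in how the energy is computed, not in the structures: the geometries are those of B3LYP-D3(BJ)/def2-SVP; the energies are electronic, in the gas phase; each reaction energy is taken between the separate, relaxed molecules of the two sides.

At B3LYP/def2-SVP this step's reaction energy is -2.4 kcal/mol; at B3LYP-D3(BJ)/def2-SVP it is 4.9 kcal/mol; the shift is +7.3 kcal/mol; the two levels give the reaction energy opposite signs.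

In this class, with 174 steps counted, shifts run from +7.2 kcal/mol to +9.3 kcal/mol in eight cases of ten, with a median of +8.0 kcal/mol; this step, one of those counted, lies inside that span.

As to a further step of the class, add 8.0 kcal/mol to its reaction energy at B3LYP/def2-SVP to estimate the one at B3LYP-D3(BJ)/def2-SVP, allowing 1.3 kcal/mol (how far that span reaches from its median); the margin tells how well the one level can stand in for the other in this class, not how accurate either is.

This step by the rule: -2.4 kcal/mol plus 8.0 kcal/mol comes to 5.6 kcal/mol, where B3LYP-D3(BJ)/def2-SVP gives 4.9 kcal/mol, a gap of 0.7 kcal/mol, inside the margin; if the 8.0 kcal/mol is left out, the gap comes to 7.3 kcal/mol.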